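Start with what you can read straight off the drawing: `CCC[C:6]#[N+:4][S-:1].CC(=O)[C:9]#[CH:7]>>CCC[c:6]1[n:4][s:1][c:9](C(C)=O)[cH:7]1`. What sits on the reacting atoms? On the left, the nitrile sulfide carries a propyl chain on C6, and C6 is joined by a triple bond to N4, which bears a formal positive charge. N4 in turn holds S1, which bears a formal negative charge and has one neighbour only. The alkyne has its triple bond between C7 and C9. C7 is the terminal carbon and carries one hydrogen, while C9 carries the acetyl group.

As drawn, from left to right, this step is a 1,3-dipolar cycloaddition of a nitrile sulfide to an alkyne.

Who meets whom? Read the right-hand side and you see it: two bonds form, C6-C7 and S1-C9. So C6, with its propyl chain, comes to stand next to C7, and S1 next to C9 with its acetyl group. C6-N4 and C7-C9 are drawn as triple bonds on the left and as ring bonds on the right. The drawn product shows neither of the formal charges. It contains a five-membered ring. Walk round that ring and you pass S1, N4, C6, C7 and C9, and then you are back at S1. That is all the drawing can tell you, so now you turn to the calculation.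

What follows is electronic energy at B3LYP-D3(BJ)/def2-SVP in the gas phase wherever nothing else is named, with each barrier counted from the complex of the two partners. Also, by bond order is meant the Wiberg bond order in the IAO basis.

Follow the path from the reactant end. Put your finger on C6-C7 and S1-C9: at 2% of the stretch of the path in which the bonds change the electronic energy at B3LYP-D3(BJ)/def2-SVP in the gas phase is 10.6 kcal/mol above the complex of the two partners, with C6-C7 at 2.54 Å (bond order 0.08), S1-C9 at 3.06 Å (0.06).

Where does the transition state lie? The transition state comes at 19% of the stretch of the path in which the bonds change. Judged by how far the bond changes have come, the transition state is early.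

How high is the barrier? The calculation finds a barrier of 13.3 kcal/mol in electronic energy above the complex of the two partners at B3LYP-D3(BJ)/def2-SVP in the gas phase. Right beside it stands a barrier of 16.0 kcal/mol in electronic energy above the complex of the two partners at ωB97M-V/def2-TZVP//B3LYP-D3(BJ)/def2-SVP in the gas phase.

Do the two new bonds change together or one after the other? Along the path the bonds change in one stage. For the bonds one by one, C6-C7 is half changed at 38% of the stretch of the path in which the bonds change, and S1-C9 is half changed at 54% of that stretch.

Now turn once more to C6-C7 and S1-C9: at 100% of the stretch of the path in which the bonds change the electronic energy at B3LYP-D3(BJ)/def2-SVP in the gas phase is 61.6 kcal/mol below the complex of the two partners, with C6-C7 at 1.46 Å (bond order 1.20), S1-C9 at 1.81 Å (1.11).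

At 100% of that stretch the path is not yet at its end: the energy there lies 11.4 kcal/mol above the minimum at the product end of the path. The calculation gives a reaction energy of -73.0 kcal/mol in electronic energy between the minima at the two ends of the path at B3LYP-D3(BJ)/def2-SVP in the gas phase.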